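`c1ccc(C[C:6](=[O:1])[N-:5][N+:3]#[C:8]c2ccccc2)cc1`

Note to self, from the drawing first: C8 carries a phenyl group and C6 a benzyl group in `c1ccc(C[C:6](=[O:1])[N-:5][N+:3]#[C:8]c2ccccc2)cc1>>c1ccc(C[c:6]2[o:1][c:8](-c3ccccc3)[n:3][n:5]2)cc1`.

The step drawn here, read from left to right, is a ring closure of an N-acyl nitrile imine to a 1,3,4-oxadiazole.

The molecule on the left, `[O:1]=[C:6](Cc1ccccc1)[N-:5][N+:3]#[C:8]c1ccccc1`, is an open chain that is neutral overall and has formal charges on two bonded nitrogens: N5 carries the minus and N3 the plus. C6 is a carbonyl carbon, with O1 as its oxygen, and a triple bond joins N3 to C8. Walking along the chain, the order is O1, C6, N5, N3, C8, and its two ends, O1 and C8, share no bond on this side.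

The molecule on the right, `c1ccc(Cc2nnc(-c3ccccc3)o2)cc1`, is an oxadiazole and has no formal charges. Its five-membered ring holds one oxygen, two nitrogens and two carbons.

The new bond is C8-O1, and it closes the ring. O1 has one bonded neighbour on the left and two on the right, C6 and C8, and it now sits in the ring as a singly bonded oxygen. No pair of bonded atoms comes apart anywhere in the drawing. C6-O1 drops to a single bond. N5-C6 rises to a double bond. C8-N3 is triple on the left and double on the right, taking the ring in a drawing with alternating bonds. The minus on N5 and the plus on N3 are both gone on the product side.

A reaction energy here is the product side's energy less the reactant side's, taken between the reactant and the product, each at its lowest located minimum; in this class one molecule becomes another; the level is B3LYP-D3(BJ)/def2-SVP in the gas phase, for geometries and harmonic frequencies too. The electronic reaction energy of this step, -32.2 kcal/mol, becomes -30.6 kcal/mol with zero-point energy: the correction amounts to +1.6 kcal/mol. Zero-point energy is what vibrations hold even at absolute zero; no molecule is gained or lost here, so the correction reflects stiffer or softer vibrations, not more or fewer of them. Over 14,077 computed steps of every class in which one molecule becomes another (up to 26 non-hydrogen atoms), the median correction is 0.0 kcal/mol, four in five from -0.9 kcal/mol to +1.8 kcal/mol; without a class to go by, the estimate is the electronic reaction energy itself, give or take 1.8 kcal/mol. Counting this class alone, 134 steps give a median correction of +1.6 kcal/mol, four in five between +1.5 kcal/mol and +1.9 kcal/mol; this step lies inside that range. The reaction energy with zero-point energy of a further step of this class is estimated by its electronic reaction energy plus 1.6 kcal/mol, the margin being 0.3 kcal/mol (how far that range reaches from its median); the two margins come from how far the corrections scatter; the error of the level itself is in neither. On this step the coarser rule adds nothing: -32.2 kcal/mol against -30.6 kcal/mol computed, 1.6 kcal/mol apart, inside the coarser rule's margin of 1.8 kcal/mol. With the class's median, -32.2 kcal/mol plus 1.6 kcal/mol, the estimate for this step, -30.6 kcal/mol, meets the computed value to the tenth; here the class's rule comes nearer. This step's electronic reaction energy is better taken from ωB97M-V/def2-TZVP, which on the same geometries gives -41.3 kcal/mol.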